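`Clc1ccc([C:9]#[N+:6][S-:3])cc1.c1coc([CH:1]=[CH2:2])n1>>Clc1ccc([C:9]2=[N:6][S:3][C@@H:1](c3ncco3)[CH2:2]2)cc1`

`Clc1ccc([C:9]#[N+:6][S-:3])cc1.O=C[CH:1]=[CH2:2]>>O=C[C@H:1]1[S:3][N:6]=[C:9](c2ccc(Cl)cc2)[CH2:2]1`

Each of the two reactions drawn here, read from left to right, is a 1,3-dipolar cycloaddition of a nitrile sulfide to an alkene.

What stays the same in both reactions is the nitrile sulfide `[S-:3][N+:6]#[C:9]c1ccc(Cl)cc1`. It is a chain of three atoms: carbon C9, nitrogen N6 and sulfur S3. C9 carries a benzene ring with a chlorine para to it, and a triple bond joins C9 to N6. N6 bears the formal plus charge and S3 the formal minus charge.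

In the oxazol-2-yl member and in the formyl member, the other partner is an alkene with a methylene end, C2, and a substituted end, C1. Two bonds form in each reaction: C9-C2 and S3-C1. No bond breaks as drawn. The triple bond C9-N6 drops to a double bond, and the double bond C2-C1 drops to a single bond.

The one group that is changed sits on C1. In the oxazol-2-yl member it is an oxazole ring, joined to C1 through the ring carbon that lies between the ring oxygen and the ring nitrogen. In the formyl member it is an aldehyde group, joined to C1 through its carbonyl carbon. C1 gains a bond to S3, so the changed group stands directly on a reacting atom.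

Each product, `Clc1ccc([C:9]2=[N:6][S:3][C@@H:1](c3ncco3)[CH2:2]2)cc1` and `O=C[C@@H:1]1[CH2:2][C:9](c2ccc(Cl)cc2)=[N:6][S:3]1`, holds a five-membered ring with sulfur bonded to nitrogen. Going round that ring one meets C9, N6, S3, C1 and C2. C9 keeps the chlorophenyl ring, and C1 is a stereocentre that carries the changed group.

Every barrier below is an electronic energy in the gas phase; a barrier means, for both members, the height above the separated molecules; both levels are asked on one set of geometries, optimised at B3LYP-D3(BJ)/def2-SVP; which barrier is the lower is said only for gaps over 1.0 kcal/mol.

At M06-2X/def2-TZVP one finds a barrier of 8.3 kcal/mol for the oxazol-2-yl member and of 6.7 kcal/mol for the formyl member; between the two lies a gap of 1.6 kcal/mol, the formyl member being the lower.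

At ωB97M-V/def2-TZVP, the oxazol-2-yl member has a barrier of 6.8 kcal/mol and the formyl member one of 5.5 kcal/mol: the two lie 1.3 kcal/mol apart, and the formyl member has the lower barrier.

Between M06-2X/def2-TZVP and ωB97M-V/def2-TZVP the two barriers move by -1.5 kcal/mol (the oxazol-2-yl member) and -1.2 kcal/mol (the formyl member); taken as the formyl member's barrier less the oxazol-2-yl member's, the gap is -1.6 kcal/mol at M06-2X/def2-TZVP and -1.3 kcal/mol at ωB97M-V/def2-TZVP, a move of 0.3 kcal/mol.

Among 1,039 counted pairs that 586 reactions of the class form, the median size of a barrier's move is 1.3 kcal/mol, that of a gap's move 0.3 kcal/mol; 0.5 kcal/mol or less holds for eight of ten gaps; counted over the 696 pairs whose gap is called at M06-2X/def2-TZVP: the same order at ωB97M-V/def2-TZVP in 641, the other order in none, too close to call in 55; the count holds this pair too.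

If a further pair of this class is in question, the gap at ωB97M-V/def2-TZVP is estimated as the gap at M06-2X/def2-TZVP, plus or minus 0.5 kcal/mol in eight cases of ten; a single barrier is another matter: its median move, 1.3 kcal/mol, is at least twice the gap's, 0.3 kcal/mol; these numbers are on the change of level alone, not on how true either level is.

This pair's own move of the gap, 0.3 kcal/mol, lies within the 0.5 kcal/mol of eight in ten; the order of the two holds, with the formyl member the lower at M06-2X/def2-TZVP as at ωB97M-V/def2-TZVP.

How often such an estimate holds was counted on some computed cases of the class; for further cases it may hold less often.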